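The groups on and next to the reacting atoms can be read directly from the structures as drawn in `c1cc([C:3]([CH:1]=[C:9]=[O:7])=[O:8])co1.CO[C:6]#[CH:2]>>CO[c:6]1[o:8][c:3](-c2ccoc2)[cH:1][c:9](=[O:7])[cH:2]1`. As drawn, from left to right, this step is a [4+2] cycloaddition of an alpha-oxoketene with an alkyne to a 4H-pyran-4-one.

The ketene `[O:7]=[C:9]=[CH:1][C:3](=[O:8])c1ccoc1` holds a chain of four reacting atoms: O8 is the ketone oxygen, double-bonded to C3; C3 is joined by a single bond to C1; and C1 is double-bonded to C9. C3 also bears a furan ring, attached through a ring carbon that is not adjacent to the furan oxygen, and no bond of that ring changes. C1 bears one hydrogen. C9 is the ketene carbon, double-bonded to C1 on one side and to O7 on the other, and it bears no further group. The alkyne `[CH:2]#[C:6]OC` is terminal, with a triple bond between C6 and C2. C6 bears a methoxy group through its oxygen, and C2 bears one hydrogen.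

Two bonds form, and each joins one end of the chain to one end of the alkyne: O8-C6 links the ketone oxygen to the methoxy-bearing carbon, and C9-C2 links the ketene carbon to the hydrogen-bearing alkyne carbon. No bond breaks. Within the chain, O8-C3 drops to a single bond, C3-C1 rises to a double bond and C1-C9 drops to a single bond. C6-C2, a triple bond in the alkyne, is a double bond in the product. The product `CO[c:6]1[cH:2][c:9](=[O:7])[cH:1][c:3](-c2ccoc2)[o:8]1` has a new six-membered ring of O8, C6, C2, C9, C1 and C3. In it, C9 bears the ring carbonyl oxygen O7, C3 the furan ring, C6 the methoxy group, and C1 and C2 one hydrogen each.

B3LYP-D3(BJ)/def2-SVP for energies, geometries and harmonic frequencies alike, ideal gases at 298.15 K and 1 atm each; in this class two molecules meet at the saddle point, and barriers count from the separated molecules. The Gibbs free energy of activation is the electronic barrier plus the changes in zero-point energy and thermal enthalpy, plus the entropy term, which is minus the temperature times the change in entropy. This reaction's barrier: 2.8 kcal/mol in electronic energy, 15.7 kcal/mol in free energy; the correction is +12.9 kcal/mol. Two molecules become one unit at the saddle point, so free motion turns into vibration: the entropy term alone comes to +12.3 kcal/mol. 239 reactions of the class are counted: their median correction is +12.7 kcal/mol, and four of five run from +11.4 kcal/mol to +13.9 kcal/mol; here it lies inside that range. For a further reaction of the class: its electronic barrier plus 12.7 kcal/mol, margin 1.3 kcal/mol: enough in at least four of five counted reactions. 2.8 kcal/mol plus 12.7 kcal/mol makes 15.5 kcal/mol; computed: 15.7 kcal/mol; the gap, 0.2 kcal/mol, lies inside the margin. With the geometries unchanged, a better level, ωB97M-V/def2-TZVP, gives this step an electronic barrier of 10.1 kcal/mol.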